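`CN(C)c1ccc([S@:2]([CH2:9][CH:4]=[CH2:8])=[O:3])cc1`

I start with the ring in which the bonds change: at the saddle point it holds five atoms, S2, O3, C8, C4 and C9, in the step `CN(C)c1ccc([S@:2]([CH2:9][CH:4]=[CH2:8])=[O:3])cc1>>CN(C)c1ccc([S:2][O:3][CH2:8][CH:4]=[CH2:9])cc1`. I read the left side. S2 carries O3, C9 and the benzene ring with its dimethylamino group. C9 is joined to C4, and C4 is double-bonded to C8. Now the right side. S2 still carries the benzene ring and O3, O3 carries C8, and the double bond stands between C4 and C9. So C8-O3 forms and C9-S2 breaks. C4-C9 rises to a double bond, C8-C4 drops to a single bond, and S2-O3 drops to a single bond. The three carbons have passed from S2 to O3, and they are bound through the opposite end. The step drawn here, read from left to right, is a [2,3]-sigmatropic rearrangement of an allylic sulfoxide or selenoxide (the Mislow-Evans type).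

I take the saddle point and the minima on both sides as optimised at B3LYP-D3(BJ)/def2-SVP. That is the geometry's own level. Then B3LYP/def2-SVP, B3LYP-D3(BJ)/def2-TZVP and ωB97M-V/def2-TZVP are single points on those same structures. Two questions are open. What does each of these levels do to the barrier? How high is the barrier at each one? Before any number, I fix the terms: unless something else is named, an energy here is an electronic energy at B3LYP-D3(BJ)/def2-SVP in the gas phase and a barrier is counted from the reactant at its lowest located minimum.

I begin with the shifts. I keep the basis set and take the other form of the functional: from B3LYP-D3(BJ)/def2-SVP to B3LYP/def2-SVP//B3LYP-D3(BJ)/def2-SVP the barrier, counted from the reactant at its lowest located minimum, moves by 0.0 kcal/mol: the two values count as about the same; both barriers are in electronic energy in the gas phase. Next I keep the functional and take the other basis set: from B3LYP-D3(BJ)/def2-SVP to B3LYP-D3(BJ)/def2-TZVP//B3LYP-D3(BJ)/def2-SVP the barrier, counted from the reactant at its lowest located minimum, rises by 6.2 kcal/mol; both barriers are in electronic energy in the gas phase. Then I take the level that changes both names: from B3LYP-D3(BJ)/def2-SVP to ωB97M-V/def2-TZVP//B3LYP-D3(BJ)/def2-SVP the barrier, counted from the reactant at its lowest located minimum, rises by 13.0 kcal/mol; both barriers are in electronic energy in the gas phase.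

Now the barriers themselves, in the same order. My starting point is the geometry's own level, where the calculation gives a 12.9 kcal/mol barrier above the reactant at its lowest located minimum, in electronic energy at B3LYP-D3(BJ)/def2-SVP in the gas phase. Beside it I write a 12.9 kcal/mol barrier above the reactant at its lowest located minimum, in electronic energy at B3LYP/def2-SVP//B3LYP-D3(BJ)/def2-SVP in the gas phase. The basis set comes next, with a 19.1 kcal/mol barrier above the reactant at its lowest located minimum, in electronic energy at B3LYP-D3(BJ)/def2-TZVP//B3LYP-D3(BJ)/def2-SVP in the gas phase. The last of the four is a 25.9 kcal/mol barrier above the reactant at its lowest located minimum, in electronic energy at ωB97M-V/def2-TZVP//B3LYP-D3(BJ)/def2-SVP in the gas phase.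

One question remains, at the other end of the path. Where does `C=CCOSc1ccc(N(C)C)cc1` stand against `C=CC[S@](=O)c1ccc(N(C)C)cc1`? I keep the same order of levels. I begin with a reaction energy that comes to -9.0 kcal/mol between the reactant and the product, each at its lowest located minimum, in electronic energy at B3LYP-D3(BJ)/def2-SVP in the gas phase. Next I note a reaction energy that comes to -10.9 kcal/mol between the reactant and the product, each at its lowest located minimum, in electronic energy at B3LYP/def2-SVP//B3LYP-D3(BJ)/def2-SVP in the gas phase. The third line is a reaction energy that comes to 2.4 kcal/mol between the reactant and the product, each at its lowest located minimum, in electronic energy at B3LYP-D3(BJ)/def2-TZVP//B3LYP-D3(BJ)/def2-SVP in the gas phase. I close with a reaction energy that comes to 0.5 kcal/mol between the reactant and the product, each at its lowest located minimum, in electronic energy at ωB97M-V/def2-TZVP//B3LYP-D3(BJ)/def2-SVP in the gas phase.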